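`COc1ccc([C:3]2=[C:8](C)[CH2:7]C[CH2:6]2)cc1`

On the ring double bond of the reactant, C3 carries an aryl ring with a methoxy group and C8 carries a methyl group. Next to C3 stands C6, which bears H6. Next to C8 stands C7, which bears H7. The step as drawn is `COc1ccc([C:3]2=[C:8](C)[CH2:7]C[CH2:6]2)cc1>>COc1ccc([C:3]2=[CH:6]C[CH:7]=[C:8]2C)cc1.[H][H]`.

The step drawn here, read from left to right, is a loss of dihydrogen from a five-membered ring (a 1,4-elimination across the ring).

Which bonds have to change? The bonds H7-C7 and C6-H6 break and H7-H6 forms. In the drawing, C3-C6 and C7-C8 rise to double bonds and C8-C3 drops to a single bond.

How high should this climb be? The forecaster pictured the two hydrogens delivered to each other across a small ring in one move. The forecaster reasoned that a transition state with C6-H6 and H7-C7 partly broken and the dihydrogen unfinished would lie above the reaction energy. The forecaster judged that the aryl and methyl groups would ease the barrier slightly and that the squeeze across the ring would outweigh them.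

And what should the far end of the path cost? The forecaster argued that trading two bonds to hydrogen for dihydrogen and one new carbon-carbon pi bond would be uphill. It reasoned that electronic energy alone would make the step look more uphill still. The forecaster expected a product diene conjugated with the aryl ring to be somewhat stabilised.

What does the saddle point cost in the calculation? Unless something else is named, an energy here is an electronic energy at ωB97M-V/def2-TZVP on geometries from B3LYP-D3(BJ)/def2-SVP in the gas phase and a barrier is counted from the reactant at its lowest located minimum. The calculation finds a barrier of 64.6 kcal/mol at ωB97M-V/def2-TZVP//B3LYP-D3(BJ)/def2-SVP in the gas phase, in electronic energy, above the reactant at its lowest located minimum for this saddle point. As for the height of the barrier, the blind forecast of 63.0 kcal/mol for the barrier in electronic energy above the reactant at its lowest located minimum at ωB97M-V/def2-TZVP//B3LYP-D3(BJ)/def2-SVP in the gas phase turned out 1.6 kcal/mol too low, which counts as a hit.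

What do other levels give on the same structures? On the geometries optimised at B3LYP-D3(BJ)/def2-SVP, the saddle point's and those of the minima on both sides, the barrier in electronic energy above the reactant at its lowest located minimum in the gas phase comes to 60.9 kcal/mol at B3LYP-D3(BJ)/def2-SVP, 61.1 kcal/mol at B3LYP-D3(BJ)/def2-TZVP, 65.8 kcal/mol at M06-2X/def2-TZVP, 66.6 kcal/mol at ωB97X-D/6-311+G(d,p) and 64.6 kcal/mol at ωB97M-V/def2-TZVP.

Each of these can be set against the level that supplied the geometries. With B3LYP-D3(BJ)/def2-SVP as the reference, B3LYP-D3(BJ)/def2-TZVP//B3LYP-D3(BJ)/def2-SVP moves the barrier, counted from the reactant at its lowest located minimum, by no more than 0.2 kcal/mol, in electronic energy in the gas phase: the two values count as about the same. Next in the row, with B3LYP-D3(BJ)/def2-SVP as the reference, M06-2X/def2-TZVP//B3LYP-D3(BJ)/def2-SVP gives a barrier, counted from the reactant at its lowest located minimum, that is 4.9 kcal/mol higher, in electronic energy in the gas phase. Last in the row, with B3LYP-D3(BJ)/def2-SVP as the reference, ωB97X-D/6-311+G(d,p)//B3LYP-D3(BJ)/def2-SVP gives a barrier, counted from the reactant at its lowest located minimum, that is 5.7 kcal/mol higher, in electronic energy in the gas phase.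

What does a surrounding medium do to the saddle point? With acetonitrile, going from the gas phase to a conductor-like polarizable continuum model of acetonitrile at B3LYP-D3(BJ)/def2-SVP, in electronic energy, moves the barrier, counted from the reactant at its lowest located minimum, by 0.6 kcal/mol: the two values count as about the same. Switching the model for that solvent, going from the gas phase to the SMD (solvation model based on density) continuum model of acetonitrile at B3LYP-D3(BJ)/def2-SVP, in electronic energy, moves the barrier, counted from the reactant at its lowest located minimum, by 0.2 kcal/mol: the two values count as about the same. With toluene, going from the gas phase to a conductor-like polarizable continuum model of toluene at B3LYP-D3(BJ)/def2-SVP, in electronic energy, moves the barrier, counted from the reactant at its lowest located minimum, by 0.3 kcal/mol: the two values count as about the same. Switching the model once again, going from the gas phase to the SMD (solvation model based on density) continuum model of toluene at B3LYP-D3(BJ)/def2-SVP, in electronic energy, moves the barrier, counted from the reactant at its lowest located minimum, by 0.1 kcal/mol: the two values count as about the same.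

Where does the step lead? The step shows a reaction energy of 31.7 kcal/mol at ωB97M-V/def2-TZVP//B3LYP-D3(BJ)/def2-SVP in the gas phase, in electronic energy, between the minima at the two ends of the path. The path has a reaction energy of 31.9 kcal/mol at B3LYP-D3(BJ)/def2-SVP in the gas phase, in electronic energy, between the minima at the two ends of the path. The separated molecules show a reaction energy of 33.1 kcal/mol at ωB97M-V/def2-TZVP//B3LYP-D3(BJ)/def2-SVP in the gas phase, in electronic energy, between the separate, relaxed molecules of the two sides. The blind forecast of 27.0 kcal/mol for the reaction energy in electronic energy between the separate, relaxed molecules of the two sides at ωB97M-V/def2-TZVP//B3LYP-D3(BJ)/def2-SVP in the gas phase turned out 6.1 kcal/mol too low.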